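Here is the problem as it is set. Butanal falls apart into propene and formaldehyde: `C[CH2:4][CH2:2][CH:3]=O>>C[CH:4]=[CH2:2].O=[CH2:3]`. How high is the barrier, and what is the reaction energy? The energies are electronic energies at B3LYP-D3/TZVP in the gas phase, each side as the set optimised it, each molecule on its own: the energies and the saddle point come from the RGD1 data set, which assigned the saddle point to this reaction with a trained classifier and reports no path followed from it at a DFT level. Ours are the bond orders (Wiberg, IAO basis) and the IAO charges, at B3LYP-D3(BJ)/def2-SVP on the set's geometries.

Begin with the structures. In the reactant, C3 is the formyl carbon, bonded to the methylene carbon C2, and C2 is bonded to C4, which carries H4 and a methyl group. In the products, the former H4 sits on C3. So C2-C3 breaks, C4-H4 breaks, C3-H4 forms, and C2-C4 rises to a double bond. What kind of transition state does that make? The reacting atoms C3, C2, C4 and H4 close a ring of four atoms.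

What would you expect before seeing any number? The forecaster reasoned that a four-centre elimination has poor orbital overlap and should therefore cost a great deal. It reasoned that the leaving acyl group and the methyl group on C4 would ease this somewhat. The forecaster also argued that simple homolysis of C2-C3 should roughly cap the barrier. On geometry, the forecaster pictured a formyl fragment almost detached from C2 and swinging toward H4. It expected H4 to be stretched away from C4 but still partly bound to it.

Now the calculation. The climb comes out as a 72.3 kcal/mol barrier above the reactant. The blind forecast of 86.0 kcal/mol for the barrier came out 13.7 kcal/mol too high. For the whole step you get a reaction energy of 29.8 kcal/mol, and the way back has a reverse barrier above the separate products that comes to 42.5 kcal/mol.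

How does the ring look at the saddle point? The optimised structure has lengths of 1.23 Å for C3-H4 and 1.70 Å for C4-H4 and 1.70 Å for C2-C3 at the transition state. On the carbon-carbon bond: the forecast of 2.25 Å for C2-C3 came out 0.55 Å too long. As for the hydrogen and C4, the forecast of 1.35 Å for C4-H4 came out 0.35 Å too short. How far has each bond come? C4-H4 has made 78% of its change in bond order, and C2-C3 has made 30% of its change in bond order. C3-H4 is further along than C2-C3 at the transition state.

Answer: a barrier of 72.3 kcal/mol above the reactant at B3LYP-D3/TZVP; a reaction energy of 29.8 kcal/mol at B3LYP-D3/TZVP.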